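On the left of `C=N[C@@H:1]1[CH-:3][N+:2]1=[CH2:8]>>C=N/[CH:1]=[CH:3]\[N:2]=[CH2:8]`, a nitrogen with a methylene end sits on C1 and another methylene end, C8, sits on N2.

A carbon-nitrogen bond breaks and a carbon-carbon single bond becomes a double bond: this pattern the step shares with the other members of its class, steps that start from one molecule, all from a public data set, all recomputed alike.

Membership goes by the changing bonds and by which of them share an atom, not by what else the molecule bears; the largest member has 10 non-hydrogen atoms.

The reactant is a neutral molecule built on a three-membered ring of C1, C3 and N2. C1 is a ring carbon with one hydrogen, drawn as a stereocentre, and its substituent outside the ring is the unlabelled nitrogen, which is joined to its own methylene end by a double bond. C3 carries one hydrogen and the formal negative charge. N2 carries the formal positive charge, with single bonds to C1 and C3 and a double bond to C8. The two formal charges therefore stand on neighbouring ring atoms. The bond that breaks is C1-N2, and this opens the ring. C1-C3 rises to a double bond. The product is an uncharged open chain of six heavy atoms, in which C1 and C3 each bear one hydrogen and the two nitrogens stand cis across the new double bond, while N2 is bound to C3 and C8.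

Both barriers are electronic energies in the gas phase, counted from the minimum at the reactant end of the path, on geometries from B3LYP-D3(BJ)/def2-SVP.

This step's barrier is 7.1 kcal/mol at B3LYP-D3(BJ)/def2-SVP and 8.7 kcal/mol at ωB97M-V/def2-TZVP: it moves by +1.6 kcal/mol.

In its class, 87 steps computed alike, the same change comes to +2.2 kcal/mol in the median and to between +0.6 kcal/mol and +4.3 kcal/mol in eight of ten: this step lies inside that span.

What carries over to a next step computed alike is the barrier at B3LYP-D3(BJ)/def2-SVP plus the class's median, with an allowance of 2.1 kcal/mol, as an estimate of the barrier at ωB97M-V/def2-TZVP: in the class itself that held for eight of ten or more of the steps.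

Taken as it is, this step's barrier at B3LYP-D3(BJ)/def2-SVP misses the one at ωB97M-V/def2-TZVP by 1.6 kcal/mol; with the median added it reads 9.3 kcal/mol and misses by 0.6 kcal/mol: within the allowance.

This step belongs to the 87 steps counted.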